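What could the forecaster see? It had the drawn reaction, `CC[C:9](/[CH:5]=[N:3]/CC#N)=[N+:1]=[N-:6]>>CC[c:9]1[cH:5][n:3](CC#N)[n:6][n:1]1`, along with the bonds that change, the level and the medium. It had no number from the calculation, neither an energy nor a length.

As drawn, from left to right, this step is a ring closure of an alpha-diazoimine to a 1,2,3-triazole.

What does the drawing itself demand? On the left stands an open chain. C9 carries the ethyl group and the diazo group, whose nitrogens run from N1 out to the terminal N6. C9 is joined to C5, which bears one hydrogen and a double bond to N3. N3 carries the cyanomethyl group. On the right, the product holds a five-membered ring. The one new bond is N3-N6, and no bond breaks as drawn. The ethyl and cyanomethyl groups stay on their atoms throughout.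

What did the forecaster make of this? The forecaster pictured the lone pair on N3 reaching the terminal nitrogen N6. The forecaster reasoned that the drawn imine geometry would place that lone pair on the same side as the diazo group. It thought the cyanomethyl group would damp the lone pair only slightly. The forecaster concluded that the closure would be facile. It reasoned that a strongly exothermic closure onto an aromatic ring should reach its transition state early. The chain should then have only begun to bend toward a planar ring. The forecaster expected N3-N6 to be still long at that point, distant from its final value.

How high is the climb from the open chain to the transition state? Unless something else is named, an energy here is an electronic energy at ωB97M-V/def2-TZVP on geometries from B3LYP-D3(BJ)/def2-SVP in the gas phase and a barrier is counted from the minimum at the reactant end of the path. The calculation gives a barrier of 10.5 kcal/mol in electronic energy above the minimum at the reactant end of the path at ωB97M-V/def2-TZVP//B3LYP-D3(BJ)/def2-SVP in the gas phase. The blind forecast of 13.0 kcal/mol for the barrier in electronic energy above the minimum at the reactant end of the path at ωB97M-V/def2-TZVP//B3LYP-D3(BJ)/def2-SVP in the gas phase was 2.5 kcal/mol too high.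

What does the whole step yield in energy? The closure ends with a reaction energy that comes to -23.1 kcal/mol in electronic energy between the minima at the two ends of the path at ωB97M-V/def2-TZVP//B3LYP-D3(BJ)/def2-SVP in the gas phase.

How long is the new bond? For the finished ring the optimised structure has N3-N6 at 1.35 Å at the product end of the path. The computed saddle of the path has N3-N6 at 2.19 Å at the transition state. The forecast of 2.05 Å for N3-N6 was 0.14 Å too short, which counts as a hit.

What charges do the two ends of the new bond carry? By bond order is meant the Wiberg bond order in the IAO basis, by charge the IAO charge, at B3LYP-D3(BJ)/def2-SVP. The imine nitrogen carries -0.32 e on N3 at the reactant end of the path, and then -0.27 e on N3 at the transition state. The terminal nitrogen of the diazo group carries -0.08 e on N6 at the reactant end of the path, and then -0.04 e on N6 at the transition state.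

How far have the bonds come on the way to the ring? The new bond stands with a bond order of 0.36 for N3-N6, and N3-N6 stands at 24% of its change in bond order. The other bonds of the closing ring show a bond order of 1.23 for C5-C9, a bond order of 1.66 for N3-C5 and a bond order of 2.19 for N1-N6. The path runs in one stage. The blind forecast that the transition state would be early holds: the transition state is early.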